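In `Clc1ccc(/[CH:8]=[CH:9]/[CH2:7][SiH3:2])cc1>>Clc1ccc([C@@H:8]([SiH3:2])[CH:9]=[CH2:7])cc1`, the bond Si2-C7 has to break and the bond Si2-C8 has to form. As drawn, from left to right, this step is a 1,3-silyl shift of an allylsilane. Read off the drawing, Si2 carries three hydrogens and no other group. It leaves the methylene carbon C7 and arrives at C8, the carbon that carries the chlorophenyl ring. C9 lies between these two atoms and stays bonded to both. C9-C8 drops to a single bond and C7-C9 rises to a double bond. The ring and its chlorine stand outside the bonds that change.

Two questions are open. Does silicon detach from C7 and then attach to C8 by way of an intermediate, or do both changes belong to one passage? And at the saddle point, how far has each silicon-carbon bond come?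

In the calculation, the path has a single stage, and the saddle point has a single imaginary frequency of 354i cm-1. By bond order is meant the Wiberg bond order in the IAO basis, by charge the IAO charge, at B3LYP-D3(BJ)/def2-SVP. The optimised saddle point has Si2-C8 at 2.34 Å and Si2-C7 at 2.42 Å at the transition state. At the ends of the path stand an Si2-C7 distance of 1.91 Å at the reactant end of the path and an Si2-C8 distance of 1.92 Å at the product end of the path.

How far has each bond come in terms of bond order? Si2-C7 stands at 79% of its change in bond order at the transition state, with an Si2-C7 bond order of 0.21. For the forming bond, Si2-C8 stands at 26% of its change in bond order, with an Si2-C8 bond order of 0.24. Along the path Si2-C8 lags behind Si2-C7. This is a central transition state, and on average the two forming and breaking bonds stand at 52% of their change in bond order at the transition state.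

What happens to the charge on the migrating atom and on the carbon that receives it? The calculation places a charge of 0.63 e on Si2 at the reactant end of the path, against a charge of 0.73 e on Si2 at the transition state. Beside these stand a charge of -0.15 e on C8 at the reactant end of the path and a charge of -0.27 e on C8 at the transition state.

How high is the climb, and where does the step end? Energies are given in electronic energy at ωB97M-V/def2-TZVP//B3LYP-D3(BJ)/def2-SVP in the gas phase, unless something else is named, and a barrier is counted from the minimum at the reactant end of the path. Crossing the saddle point takes a 47.3 kcal/mol barrier in electronic energy above the minimum at the reactant end of the path at ωB97M-V/def2-TZVP//B3LYP-D3(BJ)/def2-SVP in the gas phase. The step closes with a reaction energy of 4.6 kcal/mol in electronic energy between the minima at the two ends of the path at ωB97M-V/def2-TZVP//B3LYP-D3(BJ)/def2-SVP in the gas phase.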